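Let us start with what stands on the board: `Fc1c(F)c(F)c([C:6]#[C:5][CH2:1][O:3][S:9]c2ccccc2)c(F)c1F` and `CC(=O)OC[C:6]#[C:5][CH2:1][O:3][S:9]c1ccccc1`. In both, a methylene carbon C1 is joined to O3, O3 is joined to S9, and S9 carries a phenyl ring. C5 and C6 are the two alkyne carbons. The one thing we change is the group on C6, an atom that gains a bond: a pentafluorophenyl ring in one member, an acetoxymethyl group in the other. Now we draw the step itself: `Fc1c(F)c(F)c([C:6]#[C:5][CH2:1][O:3][S:9]c2ccccc2)c(F)c1F>>Fc1c(F)c(F)c([C:6](=[C:5]=[CH2:1])[S@@:9](c2ccccc2)=[O:3])c(F)c1F`. C6-S9 forms, C1-O3 breaks, C5-C6 drops from a triple to a double bond, and C5-C1 and O3-S9 each rise to a double bond. The reacting atoms form a ring of five atoms at the transition state.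

From the structures one would expect the group on C6 to act directly on the attack by sulfur. The forecaster pictured sulfur as the nucleophilic end and C6 as the electrophilic end. It reasoned that a group able to accept the incoming density should stabilize the transition state. The five fluorines should make C6 more electrophilic, and the ring should conjugate with the developing allene. The acetoxymethyl group was thought to offer only a mild inductive pull. The forecaster concluded that the pentafluorophenyl member would have the lower barrier, and it guessed a figure for the gap.

Unless the sentence names something else, read every energy as electronic energy at ωB97M-V/def2-TZVP on geometries from B3LYP-D3(BJ)/def2-SVP in the gas phase and every barrier as measured from the minimum at the reactant end of the path. The blind forecast that the pentafluorophenyl member would have the lower barrier does not hold: the barrier in electronic energy above the minimum at the reactant end of the path at ωB97M-V/def2-TZVP//B3LYP-D3(BJ)/def2-SVP in the gas phase for the pentafluorophenyl member, 26.2 kcal/mol, is higher than that for the acetoxymethyl member, 20.4 kcal/mol. On the size of the gap, the blind forecast of 2.5 kcal/mol for the gap by which the pentafluorophenyl member would lie below the other, both barriers taken in electronic energy above the minimum at the reactant end of the path at ωB97M-V/def2-TZVP//B3LYP-D3(BJ)/def2-SVP in the gas phase, came out 8.3 kcal/mol too large. Set side by side, the barrier in electronic energy above the minimum at the reactant end of the path at ωB97M-V/def2-TZVP//B3LYP-D3(BJ)/def2-SVP in the gas phase of the acetoxymethyl member lies 5.8 kcal/mol below that of the pentafluorophenyl member.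

We turn to the two transition states and read each on its own. For what comes next, by bond order is meant the Wiberg bond order in the IAO basis, by charge the IAO charge, at B3LYP-D3(BJ)/def2-SVP. Along the path, the transition state is central in both members. We begin at C6, the atom that carries the group, and go on to S9 and O3: the two members are about the same in the mean share of their change in bond order that the two forming and breaking bonds have made, the charge on C6, the charge on O3 and the charge on S9, all at the transition state. Over at the methylene end we read a charge of -0.17 e on C1 at the transition state of the pentafluorophenyl member beside a charge of -0.15 e on C1 at the transition state of the acetoxymethyl member.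

How evenly do the two bonds change? The synchronicity at the transition state of the acetoxymethyl member, 0.94, is larger than that at the transition state of the pentafluorophenyl member, 0.82. And where does the step end? The reaction energy in electronic energy between the minima at the two ends of the path at ωB97M-V/def2-TZVP//B3LYP-D3(BJ)/def2-SVP in the gas phase for the acetoxymethyl member, -2.5 kcal/mol, is lower than that for the pentafluorophenyl member, 2.4 kcal/mol.

One more pair of energies is on the board, from the geometry calculation. There we read a barrier for the pentafluorophenyl member of 24.3 kcal/mol in electronic energy above the minimum at the reactant end of the path at B3LYP-D3(BJ)/def2-SVP in the gas phase. Beside it stands a barrier for the acetoxymethyl member of 18.3 kcal/mol in electronic energy above the minimum at the reactant end of the path at B3LYP-D3(BJ)/def2-SVP in the gas phase. By experiment this kind of rearrangement runs downhill, even where a calculation makes it uphill: in solution, propargylic sulfenates as a rule turn wholly into the allenyl sulfoxides.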